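Which bonds change in the step `[H]/N=[C:2](\C)[O:6][CH:4](C)[OH:3]>>C[CH:4]=[O:6].[H]/N=[C:2](\C)[OH:3]`, and what is its barrier in two kinds of calculation? The bond C2-O3 has to be made, the bonds C2-O6 and C4-O3 have to be broken, and C4-O6 rises to a double bond. A class means here the same pattern of bonds that form, break or change their order, between the same elements; its members are steps of two public data sets, computed anew.

The reactant `[H]/N=[C:2](\C)[O:6][CH:4](C)[OH:3]` is one open-chain molecule in which two carbon atoms, C2 and C4, are joined through a single oxygen bridge, O6. C2 carries a methyl group, a double bond to an imine nitrogen that bears one hydrogen, and the bridge oxygen O6. C4 carries a methyl group, one hydrogen, the bridge oxygen O6 and the hydroxyl oxygen O3. C4 thus bears two oxygens, while C2 bears one oxygen and one nitrogen. The four reacting atoms are these two carbons and these two oxygens. Neither methyl group belongs to them, and the imine nitrogen does not belong to them either. The carbon-nitrogen double bond is drawn alike on both sides of the arrow, and O3 has its hydrogen on both sides, so no bond to hydrogen is among the changes. No atom carries a formal charge on either side, and no second molecule enters the equation. At the saddle point C2, O3, C4 and O6 form a ring of four atoms. The one molecule comes apart into two: acetaldehyde `C[CH:4]=[O:6]`, whose C4 now has a double bond to O6, and acetimidic acid `[H]/N=[C:2](\C)[OH:3]`, whose C2 now bears the hydroxyl oxygen O3 in place of O6.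

Counted from the minimum at the reactant end of the path: electronic energies, gas phase, geometries from B3LYP-D3(BJ)/def2-SVP throughout. Between M06-2X/def2-TZVP and ωB97M-V/def2-TZVP this step's barrier moves by -3.1 kcal/mol: from 71.7 kcal/mol to 68.6 kcal/mol. Eight of ten of the 112 steps of its class computed alike show a move between -5.0 kcal/mol and -2.8 kcal/mol, with a median of -3.6 kcal/mol: this step lies inside that span. In eight of ten or more of these steps the class's median, added to the barrier at M06-2X/def2-TZVP, gave the barrier at ωB97M-V/def2-TZVP to within 1.4 kcal/mol: on a next step of the class computed alike allow for that much. On this step itself 71.7 kcal/mol with the median added gives 68.1 kcal/mol, 0.5 kcal/mol from the 68.6 kcal/mol at ωB97M-V/def2-TZVP: within that allowance; with nothing added the two barriers lie 3.1 kcal/mol apart; this step is one of the 112 steps counted.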